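An acetyl group sits on an epoxide ring in `O=[C:5]([CH3:8])[C@H:7]1CO1>>O=[C:5]=[CH2:8].C1O[CH2:7]1`. In this step a carbon-hydrogen bond forms, a carbon-carbon bond breaks, a carbon-hydrogen bond breaks and a carbon-carbon single bond becomes a double bond; the steps of its class, steps that start from one molecule, taken from two public data sets and computed anew, all share this pattern of bonds between the same elements. The class takes in which changing bonds share an atom and leaves out all else in a structure; in size the members go up to 10 non-hydrogen atoms.

The reactant is a ketone with an oxygen-containing three-membered ring on one side of its carbonyl group and a methyl group on the other. C5 is the carbonyl carbon: it bears the doubly bonded oxygen, the methyl carbon C8 and the ring carbon C7. C8 bears three hydrogens, and H8 is one of them. C7 is bonded to the ring oxygen, to the methylene carbon of the ring, to C5 and to one hydrogen, and it is drawn as a stereocentre. H8, C8, C5 and C7 are linked in a chain. In the step, C8-H8 breaks and C5-C7 breaks, C7-H8 forms, and C8-C5 rises to a double bond. At the saddle point the reacting atoms H8, C8, C5 and C7 form a ring of four atoms. One molecule gives two: ketene, `[CH2:8]=[C:5]=O`, in which C5 stands between two double bonds, to oxygen and to C8, and C8 is a methylene end; and unsubstituted oxirane, `C1[CH2:7]O1`, in which C7 bears the former H8 where the acetyl group stood.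

Both barriers count from the minimum at the reactant end of the path, at B3LYP-D3(BJ)/def2-SVP in the gas phase, with geometries and harmonic frequencies of that level; in this class one molecule passes through the saddle point. A barrier with zero-point energy is the electronic barrier plus the change in the energy that vibrations retain at absolute zero. This step has an electronic barrier of 88.5 kcal/mol; with zero-point energy it stands at 84.3 kcal/mol: a correction of -4.2 kcal/mol. Four in five of 270 counted steps of the class show a correction from -5.7 kcal/mol to -2.9 kcal/mol, median -3.7 kcal/mol; this step's correction lies inside that range. On a further step of the class take 3.7 kcal/mol off the electronic barrier and keep a margin of 2.0 kcal/mol: that held in at least four of five counted steps. Checked on this step itself: 84.8 kcal/mol from the rule, 84.3 kcal/mol from the calculation, a distance of 0.5 kcal/mol, inside the margin.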